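Which bonds have to be made and broken to get from left to right in `C/[CH:9]=[CH:4]/[CH:2]=[CH:1]\[C:5](C)=[C:3]=O>>C[C@H:9]1[CH:4]=[CH:2][CH:1]=[C:5](C)[C:3]1=O`?

As drawn, from left to right, this step is a six-electron ring closure of a dienylketene to a cyclohexa-2,4-dienone.

C3-C9 is the one new bond, and none breaks outright. In the reactant, C3 is the central carbon of the ketene, double-bonded to C5 and to the oxygen. C5 carries a methyl group, and C9, the outer carbon of the diene, carries a hydrogen and a methyl group. Along the chain between C3 and C9, the bonds C3-C5, C1-C2 and C4-C9 each drop to a single bond, while C5-C1 and C2-C4 each rise to a double bond. The new bond closes a six-membered ring of C3, C5, C1, C2, C4 and C9, in which C3 is a ketone carbon and C9 is a saturated carbon bearing its hydrogen and methyl group.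

Both barriers are electronic energies in the gas phase, counted from the reactant at its lowest located minimum, on geometries from B3LYP-D3(BJ)/def2-SVP.

8.5 kcal/mol at B3LYP-D3(BJ)/def2-SVP, 9.9 kcal/mol at B3LYP-D3(BJ)/def2-TZVP: this step's barrier moves by +1.4 kcal/mol between the two.

Of its class 115 steps are computed alike: for them that move has a median of +1.3 kcal/mol, and eight of ten lie between +0.9 kcal/mol and +1.8 kcal/mol: this step lies inside that span.

What carries over to a next step computed alike is the barrier at B3LYP-D3(BJ)/def2-SVP plus the class's median, with an allowance of 0.5 kcal/mol, as an estimate of the barrier at B3LYP-D3(BJ)/def2-TZVP: eight of ten or more of the counted steps lay inside.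

If nothing is added, this step's barrier at B3LYP-D3(BJ)/def2-SVP is 1.4 kcal/mol off the one at B3LYP-D3(BJ)/def2-TZVP; with the median added the sum reads 9.8 kcal/mol and misses by 0.1 kcal/mol: within the allowance.

The 115 steps counted include this step.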